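The drawing comes first: `C/C=C\c1nc([C@@](C)(c2ccc(OC)cc2)[OH:8])c2ccccc2n1.CN(C)c1cc[n+:9]([C:2](C)=O)cc1.CC(=O)[O-:3]>>C/C=C\c1nc([C@@](C)(c2ccc(OC)cc2)[O:8][C:2](C)=O)c2ccccc2n1.CC(=O)[OH:3].CN(C)c1cc[n:9]cc1`. On the left stand three partners. The substrate is a tertiary alcohol: the carbon bearing O8 also carries a methyl group, a benzene ring with a methoxy group, and a fused two-ring unit with two ring nitrogens. H8 is bonded to O8. In the acetyl dimethylaminopyridinium, the acetyl carbon C2 is bonded to the ring nitrogen N9, and the ion carries a positive charge. The acetate carries a negative charge on O3. On the right, O8 bears the acetyl group, the former H8 is bonded to O3 in the acid, and N9 is the neutral ring nitrogen of the dimethylaminopyridine. So O8-C2 forms, C2-N9 breaks, O8-H8 breaks and H8-O3 forms.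

The drawing shows an acyl transfer from an acyl pyridinium ion to an alcohol, with a carboxylate taking the proton.

The forecaster had the drawings, the changing bonds, the method and the questions, and no number. The forecaster pictured a tightly bound ion pair in the gas phase, with the acetate held near the pyridinium by electrostatics. It expected part of that binding to be given up as charge moved away from the acetate. It reasoned that overall neutralisation of charge should help, and that the aminopyridine would be a good leaving group. The forecaster argued that O8 would have a hard approach to C2 with its three large neighbours. It thought the heteroaryl group would make O8 slightly less nucleophilic but more acidic, which should help proton removal. The forecaster concluded that the barrier should come from the balance of these points. At the transition state the forecaster expected C2-N9 to be clearly stretched. It reasoned that the proton shift would make O8 alkoxide-like, and that O8-C2 should be well formed. The forecaster expected the two partial bonds to be roughly balanced and about equal in length.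

Now the calculation. Structures and energies are those of a neural network potential named OrbMol v2. The potential approximates ωB97M-V with def2-TZVPD. Every electronic energy holds a correction from a small network trained on like steps at the potential's target DFT level. The scale is gas-phase electronic energy, from the starting minimum; at the start of the path the molecules form one complex. The step as a whole comes with a -11.2 kcal/mol reaction energy from one end of the path to the other, where the products remain together as one complex. For the climb itself, the computation returns a 20.8 kcal/mol barrier. The blind forecast of 13.0 kcal/mol for the barrier ended up 7.8 kcal/mol too low. The barrier is counted from a single conformer and arrangement of the partners, and a lower one is not ruled out.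

The proton comes next. The reactant side has O8-H8 measuring 1.00 Å at the path's reactant end, and the computed saddle structure has O8-H8 measuring 1.48 Å in the transition structure. Its new partner shows H8-O3 of length 1.05 Å at the saddle, and the product side shows H8-O3 measuring 1.00 Å in the path's last minimum. The Wiberg bond orders were taken from GFN2-xTB. Those two bonds come out as O8-H8 with a bond order of 0.18 at the saddle point and H8-O3 with a bond order of 0.65.

Then the acetyl carbon. On the reactant side the acetyl group is bonded to the pyridine ring, with C2-N9 measuring 1.45 Å at the reactant end of the path. The optimised saddle structure has C2-N9 with a bond order of 0.83 in the transition structure and a C2-N9 distance of 1.53 Å at the saddle point. The forecast of 1.72 Å for C2-N9 turned out 0.19 Å too long.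

Last comes the new ester bond. The ester on the product side has O8-C2 measuring 1.35 Å at the product end of the path. The saddle structure pairs O8-C2 with a bond order of 0.33 at the saddle with an O8-C2 separation of 1.99 Å at the saddle point. The guess of 1.72 Å for O8-C2 was 0.27 Å too short. Electronic energies contain no zero-point energy, while a hydrogen moves in this step. A hydrogen bond that is not drawn joins the former H8 to N9 at the end. The path ends with the pyridine off the carbon, and a shallow adduct in between cannot be ruled out at the reference level.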